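What the forecaster could see were the structures of the substrate and the pyridone, the bonds that change, the level, the medium and the question asked; what it could not see was any number of the calculation. The reaction as drawn is `O=S(=O)(c1c(cccc1)C)Nc1cc([C@@]([O-:2])(OCC(F)(F)F)[NH+:8]2CCCC2)c(N(CC)CC)nc1.[c:10]1(cccc[nH:1]1)=[O:9]>>C1CC[N:8](C1)[C@@](c1cc(NS(=O)(c2ccccc2C)=O)cnc1N(CC)CC)(OCC(F)(F)F)[OH:2].[OH:9][c:10]1[n:1]cccc1`. In the substrate, one carbon carries the negatively charged O2, the positively charged N8 with its hydrogen H8, a trifluoroethoxy group and a substituted pyridine ring. In the pyridone, N1 carries H1 and C10 carries the carbonyl oxygen O9. In the products, the former H1 sits on O2, the former H8 sits on O9, N8 is neutral and the second ring has become a hydroxypyridine. Two bonds form, O2-H1 and H8-O9, and two break, N8-H8 and N1-H1. As drawn, the step is a proton relay via 2-pyridone which converts a zwitterionic tetrahedral adduct into the neutral one.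

The forecaster reasoned that the charges on O2 and N8 would have nothing to stabilise them in the gas phase. It reasoned that the reactant would then be very basic at one site and very acidic at the other. Neutralising these charges should release much more energy than the change of tautomer in the pyridone should cost, and the barrier should be low on that account. The forecaster expected the heavy atoms to move only slightly. It reasoned that the loss of zero-point energy in the stretched modes at the saddle point should bring the free energy barrier down further. The forecaster judged the naked alkoxide O2 to be the strongest base present. H1 should therefore stand largely on O2 in the transition state, and a pyridonate-like ring should remain. That ring's oxygen O9 should then pull H8 from N8. The forecaster argued that the trifluoroethoxy group and the aryl ring would make N8 a fairly acidic ammonium centre. H8 should also be moving, and it should stay nearer N8 in a clearly stretched bond.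

Both geometries and energies were taken from the neural network potential OrbMol v2. Counting starts at the minimum at the start of the path, with gas-phase free energy (1 atm, 298 K, Grimme's treatment of low modes); in that minimum the molecules lie together as a single complex. The computation finds a 2.0 kcal/mol barrier. The blind guess of 3.0 kcal/mol for the barrier lay 1.0 kcal/mol too high. For the step as a whole there is a reaction energy of -1.6 kcal/mol, between the two end minima, the products staying together as one complex. The start is one located arrangement of the partners, in one conformer, which need not be the lowest.

The geometries come next. The two bonds that break appear in the reactant with N8-H8 at 1.05 Å at the reactant end of the path and an N1-H1 distance of 1.05 Å at the reactant end of the path. The two bonds that form appear in the products with O2-H1 at 0.99 Å at the product end and an H8-O9 distance of 1.00 Å at the path's end. The Wiberg bond orders were computed with GFN2-xTB. The bonds around H8 carry N8-H8 with a bond order of 0.67 in the transition structure and H8-O9 with a bond order of 0.22. The bonds around H1 carry N1-H1 with a bond order of 0.35 and O2-H1 with a bond order of 0.51. The carbonyl bond of the pyridone appears as O9-C10 with a bond order of 1.36. The distances around H1 come to an N1-H1 distance of 1.36 Å at the transition state and an O2-H1 distance of 1.14 Å at the saddle point. The guess of 1.12 Å for O2-H1 came out 0.02 Å too short. H8-O9 in the transition state, 1.46 Å, is longer than O2-H1, 1.14 Å. On the nitrogen of the substrate, the optimised structure has N8-H8 at 1.11 Å at the transition state. The forecast of 1.20 Å for N8-H8 proved 0.09 Å too long. The potential imitates ωB97M-V/def2-TZVPD. A correction fitted to DFT on similar steps lowered the energy of the saddle point by three tenths of a kcal/mol.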